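`CC(=O)O/[CH:7]=[CH:8]/[CH:1]=[CH:9]/C.FC(F)[CH:6]=[O:4]`

What happens to the barrier of this ring closure when the group on C7 of the diene is acetoxy in one case and methoxy in the other?

Start with the drawing, before any energy. The acetoxy member reacts as `CC(=O)O/[CH:7]=[CH:8]/[CH:1]=[CH:9]/C.FC(F)[CH:6]=[O:4]>>CC(=O)O[C@H:7]1[CH:8]=[CH:1][C@@H:9](C)[O:4][C@@H:6]1C(F)F`. The methoxy member uses the diene `C/[CH:9]=[CH:1]/[CH:8]=[CH:7]/OC` with the same aldehyde, `[O:4]=[CH:6]C(F)F`. The group that varies stands on C7, an atom that takes up a new bond, C7-C6. The oxygen on C7 carries a methyl group in the methoxy member. In the acetoxy member it belongs to an ester group. The other end of the diene, C9, bears a methyl group, and the aldehyde carbon C6 bears the difluoromethyl group. Two bonds form, C7-C6 and C9-O4. In the same step C8-C1 rises to a double bond, C7-C8 drops to a single bond, C1-C9 drops to a single bond and C6-O4 drops to a single bond. The ring drawn in the product has six atoms.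

From the structures the forecaster reasoned that the barrier would depend on how much electron density the diene could push toward the aldehyde. The forecaster judged that the methoxy oxygen would be a strong donor into the diene. The forecaster reasoned that the ester carbonyl would share the lone pair of the acetoxy oxygen and blunt that donation. The forecaster expected a lower barrier for the methoxy member and named a gap in kilocalories.

Here the level is ωB97M-V/def2-TZVP//B3LYP-D3(BJ)/def2-SVP in the gas phase, energies are told in electronic energy and a barrier is measured from the separated molecules, save where something else is named. The members are compared by their exo transition states, and the endo ones are left out. The blind forecast that the methoxy member would have the lower barrier does not hold: the barrier in electronic energy above the separated molecules at ωB97M-V/def2-TZVP//B3LYP-D3(BJ)/def2-SVP in the gas phase for the methoxy member, 22.2 kcal/mol, is higher than that for the acetoxy member, 18.4 kcal/mol. On the size of the gap, the blind forecast of 4.0 kcal/mol for the gap by which the methoxy member would lie below the other, both barriers taken in electronic energy above the separated molecules at ωB97M-V/def2-TZVP//B3LYP-D3(BJ)/def2-SVP in the gas phase, came out 7.8 kcal/mol too large. From one member to the other, the barrier in electronic energy above the separated molecules at ωB97M-V/def2-TZVP//B3LYP-D3(BJ)/def2-SVP in the gas phase of the acetoxy member lies 3.8 kcal/mol below that of the methoxy member.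

Now look at each transition state. The varied group stands on C7, and the bond to ask about next is C7-C6. The optimised structures have 2.09 Å for C7-C6 and 1.98 Å for C9-O4 at the transition state of the methoxy member, and 2.08 Å for C7-C6 and 2.05 Å for C9-O4 at the transition state of the acetoxy member. Bond orders are Wiberg bond orders in the IAO basis, at B3LYP-D3(BJ)/def2-SVP. With that in hand, the two members are about the same in the C7-C6 distance and the mean share of their change in bond order that the two forming bonds have made, all at the transition state.

The other new bond is C9-O4, at the methyl-bearing end of the diene. Here C9-O4 at the transition state of the methoxy member, 1.98 Å, is shorter than that bond at the transition state of the acetoxy member, 2.05 Å. On how evenly the two bonds change, the synchronicity at the transition state of the methoxy member, 0.94, is larger than that at the transition state of the acetoxy member, 0.87. Turning to the two sides of the reaction, the reaction energy in electronic energy between the separate, relaxed molecules of the two sides at ωB97M-V/def2-TZVP//B3LYP-D3(BJ)/def2-SVP in the gas phase for the acetoxy member, -32.6 kcal/mol, is lower than that for the methoxy member, -28.3 kcal/mol. For a second reading of the two barriers, the barrier in electronic energy above the separated molecules at B3LYP-D3(BJ)/def2-SVP in the gas phase for the acetoxy member, 12.0 kcal/mol, is lower than that for the methoxy member, 15.0 kcal/mol.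

And the C9-O4 distance at the transition state, how does it go with the barrier?

In this pair the lower barrier in electronic energy above the separated molecules at ωB97M-V/def2-TZVP//B3LYP-D3(BJ)/def2-SVP in the gas phase goes with the longer C9-O4 distance at the transition state.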